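`[OH:5][CH3:6].CC(C)[CH:3]=[O:4]`

Question: methanol hands two hydrogen atoms to an aldehyde in a single step; describe the step from its structures and state what its barrier and its reaction energy come to at each level applied to the optimised geometries.

At the saddle point the reacting atoms C3, O4, H5, O5, C6 and H6 form a ring of six atoms. Going round it, every bond that changes can be read from the drawn reaction `[OH:5][CH3:6].CC(C)[CH:3]=[O:4]>>[O:5]=[CH2:6].CC(C)[CH2:3][OH:4]`. The hydrogen source is `[OH:5][CH3:6]`. It carries H5 on O5 and H6 on C6. The partner is `CC(C)[CH:3]=[O:4]`, whose carbonyl group is C3 and O4, with an isopropyl group on C3. C6-H6 breaks and C3-H6 forms, so H6 passes from carbon to carbon. O5-H5 breaks and O4-H5 forms, so H5 passes from oxygen to oxygen. C6-O5 rises to a double bond, and C3-O4 drops to a single bond. What leaves the ring is `C=O` and `CC(C)CO`. One carbonyl group is consumed and another is made.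

The structures leave two things open. How high does the saddle point lie above the two separate molecules? What is the energy balance between the two sides? The saddle point and the minima on both sides were optimised at one level, and every other level is a single point on those geometries. The convention comes next: barriers are counted from the separated molecules; unless something else is named they are given in electronic energy, in the gas phase, at B3LYP-D3(BJ)/def2-SVP.

For the level of the geometries, the calculation finds a 21.3 kcal/mol barrier in electronic energy above the separated molecules at B3LYP-D3(BJ)/def2-SVP in the gas phase. The balance of the two sides is a reaction energy of 5.6 kcal/mol in electronic energy between the separate, relaxed molecules of the two sides at B3LYP-D3(BJ)/def2-SVP in the gas phase.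

What does the dispersion term contribute to that barrier? Evaluated with the term left out, the step has a 25.7 kcal/mol barrier in electronic energy above the separated molecules at B3LYP/def2-SVP//B3LYP-D3(BJ)/def2-SVP in the gas phase. As a shift, at B3LYP-D3(BJ)/def2-SVP, in electronic energy, the D3(BJ) dispersion term lowers the barrier, counted from the separated molecules, by 4.4 kcal/mol. The two sides are then separated by a reaction energy of 6.1 kcal/mol in electronic energy between the separate, relaxed molecules of the two sides at B3LYP/def2-SVP//B3LYP-D3(BJ)/def2-SVP in the gas phase.

Next come the two levels with the triple-zeta basis set. The single points yield a 28.5 kcal/mol barrier in electronic energy above the separated molecules at M06-2X/def2-TZVP//B3LYP-D3(BJ)/def2-SVP in the gas phase. Against the level of the geometries, going from B3LYP-D3(BJ)/def2-SVP to M06-2X/def2-TZVP//B3LYP-D3(BJ)/def2-SVP, in electronic energy in the gas phase, raises the barrier, counted from the separated molecules, by 7.2 kcal/mol. For the balance this level has a reaction energy of 5.7 kcal/mol in electronic energy between the separate, relaxed molecules of the two sides at M06-2X/def2-TZVP//B3LYP-D3(BJ)/def2-SVP in the gas phase.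

The remaining level assigns the step a 30.2 kcal/mol barrier in electronic energy above the separated molecules at ωB97M-V/def2-TZVP//B3LYP-D3(BJ)/def2-SVP in the gas phase. It comes with a reaction energy of 5.6 kcal/mol in electronic energy between the separate, relaxed molecules of the two sides at ωB97M-V/def2-TZVP//B3LYP-D3(BJ)/def2-SVP in the gas phase. Set against the starting value, going from B3LYP-D3(BJ)/def2-SVP to ωB97M-V/def2-TZVP//B3LYP-D3(BJ)/def2-SVP, in electronic energy in the gas phase, raises the barrier, counted from the separated molecules, by 8.9 kcal/mol.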